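The bonds at stake in `CC(C)O/[C:9](=[CH:7]/[N-:10][N+:5]#[C:8]C)[CH3:1]>>CC(C)O[C:9](/[CH:7]=[N:10]\[N:5]=[CH:8]\C)=[CH2:1]` are these: H1-C1 has to break and H1-C8 has to form. C1 is a methyl carbon on C9, and C9 also carries the isopropoxy group. From C9 the chain runs through C7, N10 and N5 to C8, which bears a methyl group of its own. As drawn, N10 carries the formal minus charge and N5 the formal plus charge. H1 has to travel from one end of that chain to the other. The rest of the chain is redrawn in the same step: C1-C9 rises to a double bond, C9-C7 drops to a single bond, C7-N10 rises to a double bond, and N5-C8 drops from a triple to a double bond.

As drawn, from left to right, this step is a [1,6] shift of hydrogen from a methyl group, cis to the dipole on the far carbon of the vinyl group, to the nitrile carbon of an N-vinyl nitrile imine, giving an azine.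

This shift is one of two rival steps of this nitrile imine, and this calculation does not show it to beat the other, ring closure to a 4H-pyrazole.

How high is the climb for H1? Is that a single number, or does it depend on the kind of energy, the method and the surroundings?

The setting, unless another is named: electronic energy, ωB97M-V/def2-TZVP//B3LYP-D3(BJ)/def2-SVP, the gas phase, with a barrier measured from the minimum at the reactant end of the path.

The starting point is a 21.1 kcal/mol barrier above the minimum at the reactant end of the path, in electronic energy at ωB97M-V/def2-TZVP//B3LYP-D3(BJ)/def2-SVP in the gas phase. With the zero-point term in place, the calculation has an 18.2 kcal/mol barrier above the minimum at the reactant end of the path, in electronic energy with zero-point energy at ωB97M-V/def2-TZVP//B3LYP-D3(BJ)/def2-SVP in the gas phase. The enthalpy of activation is the heat that has to go in, at constant pressure, to bring the starting minimum to the saddle point. For this step that means a 17.2 kcal/mol barrier above the minimum at the reactant end of the path, in enthalpy at ωB97M-V/def2-TZVP//B3LYP-D3(BJ)/def2-SVP in the gas phase. Free energy comes next, and the first version of it is a 20.1 kcal/mol barrier above the minimum at the reactant end of the path, in free energy (harmonic, 1 atm) at ωB97M-V/def2-TZVP//B3LYP-D3(BJ)/def2-SVP in the gas phase. Treating the low modes after Grimme leads to a 19.5 kcal/mol barrier above the minimum at the reactant end of the path, in free energy (low modes after Grimme, 1 atm) at ωB97M-V/def2-TZVP//B3LYP-D3(BJ)/def2-SVP in the gas phase. A change of standard state turns the harmonic figure into a 20.1 kcal/mol barrier above the minimum at the reactant end of the path, in free energy (harmonic, 1 M) at ωB97M-V/def2-TZVP//B3LYP-D3(BJ)/def2-SVP in the gas phase. The same change, applied to the Grimme treatment, yields a 19.5 kcal/mol barrier above the minimum at the reactant end of the path, in free energy (low modes after Grimme, 1 M) at ωB97M-V/def2-TZVP//B3LYP-D3(BJ)/def2-SVP in the gas phase.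

Now keep the atoms where they are and change the method. Keeping the structures of the saddle point and of the minima on both sides as B3LYP-D3(BJ)/def2-SVP gave them, the barrier in electronic energy above the minimum at the reactant end of the path in the gas phase is 19.3 kcal/mol at B3LYP-D3(BJ)/def2-SVP, 22.0 kcal/mol at M06-2X/6-311+G(d,p), 18.4 kcal/mol at PBE0-D3(BJ)/def2-TZVP, 20.4 kcal/mol at ωB97X-D/def2-SVP and 21.1 kcal/mol at ωB97M-V/def2-TZVP. Each method can then be held against the one that built the geometries. For the first comparison, going from B3LYP-D3(BJ)/def2-SVP to M06-2X/6-311+G(d,p)//B3LYP-D3(BJ)/def2-SVP, in electronic energy in the gas phase, raises the barrier, counted from the minimum at the reactant end of the path, by 2.7 kcal/mol. For the second, going from B3LYP-D3(BJ)/def2-SVP to ωB97X-D/def2-SVP//B3LYP-D3(BJ)/def2-SVP, in electronic energy in the gas phase, raises the barrier, counted from the minimum at the reactant end of the path, by 1.1 kcal/mol. For the third, going from B3LYP-D3(BJ)/def2-SVP to PBE0-D3(BJ)/def2-TZVP//B3LYP-D3(BJ)/def2-SVP, in electronic energy in the gas phase, moves the barrier, counted from the minimum at the reactant end of the path, by 0.9 kcal/mol: the two values count as about the same.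

Solvent comes last, as a continuum around the molecule, with two models for each of two solvents. At B3LYP-D3(BJ)/def2-SVP, in electronic energy, a conductor-like polarizable continuum model of acetonitrile in place of the gas phase moves the barrier, counted from the minimum at the reactant end of the path, by 0.4 kcal/mol: the two values count as about the same. With the second model of that solvent, at B3LYP-D3(BJ)/def2-SVP, in electronic energy, the SMD (solvation model based on density) continuum model of acetonitrile in place of the gas phase moves the barrier, counted from the minimum at the reactant end of the path, by 0.1 kcal/mol: the two values count as about the same. Turning to the other solvent, at B3LYP-D3(BJ)/def2-SVP, in electronic energy, a conductor-like polarizable continuum model of toluene in place of the gas phase moves the barrier, counted from the minimum at the reactant end of the path, by 0.2 kcal/mol: the two values count as about the same. With its second model, at B3LYP-D3(BJ)/def2-SVP, in electronic energy, the SMD (solvation model based on density) continuum model of toluene in place of the gas phase moves the barrier, counted from the minimum at the reactant end of the path, by 0.3 kcal/mol: the two values count as about the same.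

Where does the step lead, once the former H1 sits on C8?

The step shows a reaction energy that comes to -28.5 kcal/mol between the minima at the two ends of the path, in electronic energy at ωB97M-V/def2-TZVP//B3LYP-D3(BJ)/def2-SVP in the gas phase.

The geometry's own method finds a reaction energy that comes to -21.2 kcal/mol between the minima at the two ends of the path, in electronic energy at B3LYP-D3(BJ)/def2-SVP in the gas phase.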